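`FC(F)(F)[n:6]1[n:7][n:5][c:9](-c2ccccc2)[n:8]1`

The trifluoromethyl group sits on N6 and the phenyl group sits on C9. N8 stands between N6 and C9. The ring of the reactant has five atoms, four of them nitrogen. The step as drawn is `FC(F)(F)[n:6]1[n:7][n:5][c:9](-c2ccccc2)[n:8]1>>FC(F)(F)[N-:6][N+:8]#[C:9]c1ccccc1.[N:7]#[N:5]`.

What kind of step is this? As drawn, from left to right, this step is a loss of dinitrogen from a 2,5-disubstituted tetrazole to a nitrile imine.

Which bonds go? C9-N5 and N6-N7 break. N7 and N5 leave as dinitrogen, and N6, N8 and C9 stay behind as the chain of the product.

What should this cost? The forecaster reasoned that the phenyl group on C9 would ease the climb by conjugating with the carbon end of the new dipole. It reasoned that the trifluoromethyl group would weaken N6-N7 and so ease that cleavage. The forecaster argued that opening the ring would be the main cost. The forecaster expected the triple bond of dinitrogen to offset much of that cost, but it judged that the nitrile imine would be a high-energy species. The step should therefore stay uphill overall.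

How high is the barrier, then? Energies are given in electronic energy at ωB97M-V/def2-TZVP//B3LYP-D3(BJ)/def2-SVP in the gas phase, unless something else is named, and a barrier is counted from the reactant at its lowest located minimum. The calculation finds a barrier in electronic energy above the reactant at its lowest located minimum at ωB97M-V/def2-TZVP//B3LYP-D3(BJ)/def2-SVP in the gas phase that comes to 37.2 kcal/mol. The blind forecast of 41.0 kcal/mol for the barrier in electronic energy above the reactant at its lowest located minimum at ωB97M-V/def2-TZVP//B3LYP-D3(BJ)/def2-SVP in the gas phase was 3.8 kcal/mol too high.

What happens to that number in other kinds of energy? Zero-point energy is the vibrational energy that a molecule keeps even in its lowest vibrational state. Adding it, the saddle point stands at a barrier in electronic energy with zero-point energy above the reactant at its lowest located minimum at ωB97M-V/def2-TZVP//B3LYP-D3(BJ)/def2-SVP in the gas phase that comes to 33.9 kcal/mol.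

Enthalpy gives a barrier in enthalpy above the reactant at its lowest located minimum at ωB97M-V/def2-TZVP//B3LYP-D3(BJ)/def2-SVP in the gas phase that comes to 34.5 kcal/mol.

Free energy gives a barrier in free energy (harmonic, 1 atm) above the reactant at its lowest located minimum at ωB97M-V/def2-TZVP//B3LYP-D3(BJ)/def2-SVP in the gas phase that comes to 33.1 kcal/mol. The treatment of the low modes and the standard state then give a barrier in free energy (low modes after Grimme, 1 M) above the reactant at its lowest located minimum at ωB97M-V/def2-TZVP//B3LYP-D3(BJ)/def2-SVP in the gas phase that comes to 33.4 kcal/mol.

What does the level of theory do to the same geometries? The barrier in electronic energy above the reactant at its lowest located minimum in the gas phase, always with the saddle point and the minima on both sides as optimised at B3LYP-D3(BJ)/def2-SVP, comes to 31.1 kcal/mol at B3LYP-D3(BJ)/def2-SVP, 30.9 kcal/mol at B3LYP/6-31G(d), 36.4 kcal/mol at PBE0-D3(BJ)/def2-TZVP, 37.5 kcal/mol at ωB97X-D/def2-TZVP and 37.2 kcal/mol at ωB97M-V/def2-TZVP.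

Does a continuum around the molecule move the barrier? Going from the gas phase to a conductor-like polarizable continuum model of acetonitrile at B3LYP-D3(BJ)/def2-SVP, in electronic energy, moves the barrier, counted from the reactant at its lowest located minimum, by 0.3 kcal/mol, which counts as about the same.

Where does the step lead? The path ends with a reaction energy in electronic energy between the minima at the two ends of the path at ωB97M-V/def2-TZVP//B3LYP-D3(BJ)/def2-SVP in the gas phase that comes to 7.5 kcal/mol. The products show a reaction energy in electronic energy between the separate, relaxed molecules of the two sides at ωB97M-V/def2-TZVP//B3LYP-D3(BJ)/def2-SVP in the gas phase that comes to 9.6 kcal/mol. The blind forecast of 13.0 kcal/mol for the reaction energy in electronic energy between the separate, relaxed molecules of the two sides at ωB97M-V/def2-TZVP//B3LYP-D3(BJ)/def2-SVP in the gas phase was 3.4 kcal/mol too high.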